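`N#CC/[CH:7]=[CH:9]/[CH2:4][B:3](Cl)Cl>>N#CC[C@H:7]([CH:9]=[CH2:4])[B:3](Cl)Cl`

`F/[CH:7]=[CH:9]/[CH2:4][B:3](Cl)Cl>>F[C@H:7]([CH:9]=[CH2:4])[B:3](Cl)Cl`

One class holds both reactions shown: taken from left to right as drawn, either one is a 1,3-borotropic shift of an allylboron compound.

Both the cyanomethyl member and the fluoro member have the same working parts: boron B3, carrying two chlorine atoms, and the three-carbon chain C4, C9, C7. On the left-hand side of each reaction, B3 is bonded to the methylene carbon C4, and the double bond joins C9 and C7. On the right-hand side, B3 is bonded to C7, and C4 is the methylene end of a terminal alkene. For both members, B3-C7 forms and B3-C4 breaks, while C4-C9 rises to a double bond and C9-C7 drops to a single bond. The one group changed from member to member stands on C7: a cyanomethyl group in the cyanomethyl member, a fluorine atom in the fluoro member. That makes it a group on an atom whose bonds change, on both sides: on the left-hand side on an alkene carbon, on the right-hand side on the carbon that holds B3.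

The same structures, optimised at B3LYP-D3(BJ)/def2-SVP, are used for both kinds of energy, and the harmonic frequencies come from that level; a reaction energy is, for both members, the difference between the reactant and the product, each at its lowest located minimum, left-hand side subtracted from right-hand side; which member has the lower, that is the more negative, reaction energy is said only for differences above 1.0 kcal/mol; the level B3LYP-D3(BJ)/def2-SVP and the gas phase are common to the four reaction energies; free energy is meant at 298.15 K, with each molecule as an ideal gas at 1 atm.

In electronic energy the reaction energy of the cyanomethyl member is 1.7 kcal/mol and that of the fluoro member 4.1 kcal/mol; the two differ by 2.4 kcal/mol, with the cyanomethyl member the lower.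

The cyanomethyl member has a reaction energy of 2.8 kcal/mol in free energy, the fluoro member one of 4.5 kcal/mol; the cyanomethyl member's reaction energy is the lower of the two, by 1.7 kcal/mol.

Subtracting the cyanomethyl member's reaction energy from the fluoro member's gives the energy of a formal exchange: the fluoro member's reaction forwards, the cyanomethyl member's backwards.

From electronic energy to free energy, +1.1 kcal/mol is the shift of the cyanomethyl member's reaction energy and +0.4 kcal/mol that of the fluoro member's; with its sign, the difference is +2.4 kcal/mol before and +1.7 kcal/mol after the change, 0.7 kcal/mol apart.

The count for this class covers 128 pairs built from 93 reactions: by size, reaction energies shift by 0.7 kcal/mol in the median and differences change by 1.3 kcal/mol; eight in ten differences change by no more than 2.0 kcal/mol; ranking is possible in electronic energy for 103 pairs: in free energy the ranking comes out the same in 96, opposite in none, too close to call in 7; this pair was itself counted for the class.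

Given a further pair from this class, the difference in electronic energy serves as the estimate in free energy, to within 2.0 kcal/mol eight times out of ten; the ranking is kept in 96 of 103 ranked pairs; here the difference is no steadier than a single reaction energy, whose median shift is 0.7 kcal/mol against 1.3 kcal/mol; the 2.0 kcal/mol reflects how the differences scatter, not how accurate the harmonic treatment is.

This pair: a change of 0.7 kcal/mol in the difference, within the 2.0 kcal/mol that covers eight pairs in ten; the ranking is the same both times: the cyanomethyl member lies lower in electronic energy and in free energy.

How often such an estimate holds was counted on some computed cases of the class; for further cases it may hold less often.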